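Student: How far apart do the barriers of this step lie when different levels of theory are used?

Tutor: Let us start with the drawing, `[CH:6]#[N+:3][NH-:5].Fc1cc(F)cc([C:2]#[CH:4])c1>>Fc1cc(F)cc(-[c:2]2[nH:5][n:3][cH:6][cH:4]2)c1`. On the left stands a chain of three heavy atoms. C6 carries one hydrogen and a triple bond to N3, which bears the positive charge, while N5 carries one hydrogen and the negative charge. Beside that chain stands an alkyne. Its end carbon C4 carries a hydrogen, and C2 carries a phenyl ring with two fluorine atoms, each meta to the alkyne.

Now pair up the atoms. Two bonds form: C6-C4 joins the hydrogen-bearing carbons, and N5-C2 joins the nitrogen to the carbon with the fluorinated ring. In the product that ring therefore sits on C2, right next to N5.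

The step drawn here, read from left to right, is a 1,3-dipolar cycloaddition of a nitrile imine to an alkyne.

Where do the structures come from? The saddle point and the minima on both sides were optimised at B3LYP-D3(BJ)/def2-SVP, and at that saddle point the reacting atoms form a ring of five atoms. Every other level is a single point on those geometries.

Two things are open. How high is the barrier at each level? And by how much does each single point differ from the level of the geometries?

The setting, unless another is named: electronic energy, B3LYP-D3(BJ)/def2-SVP, the gas phase, with a barrier measured from the separated molecules. For the climb to the saddle point, the calculation yields a 4.8 kcal/mol barrier above the separated molecules, in electronic energy at B3LYP-D3(BJ)/def2-SVP in the gas phase. Two single points remain, and they share a basis set. The first of them comes to an 8.9 kcal/mol barrier above the separated molecules, in electronic energy at B3LYP/6-31G(d)//B3LYP-D3(BJ)/def2-SVP in the gas phase. The second one gives a 6.2 kcal/mol barrier above the separated molecules, in electronic energy at M06-2X/6-31G(d)//B3LYP-D3(BJ)/def2-SVP in the gas phase.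

Now the two ends of the step, with the product set against the starting molecules. The level of the geometries gives a -110.9 kcal/mol reaction energy between the separate, relaxed molecules of the two sides, in electronic energy at B3LYP-D3(BJ)/def2-SVP in the gas phase. The first single point comes to a -106.1 kcal/mol reaction energy between the separate, relaxed molecules of the two sides, in electronic energy at B3LYP/6-31G(d)//B3LYP-D3(BJ)/def2-SVP in the gas phase. The second one yields a -116.8 kcal/mol reaction energy between the separate, relaxed molecules of the two sides, in electronic energy at M06-2X/6-31G(d)//B3LYP-D3(BJ)/def2-SVP in the gas phase.

Back to your question, then, and to the second thing left open, taking the barriers in the same turn. Set against B3LYP-D3(BJ)/def2-SVP, B3LYP/6-31G(d)//B3LYP-D3(BJ)/def2-SVP raises the barrier, counted from the separated molecules, by 4.1 kcal/mol; both barriers are in electronic energy in the gas phase. The remaining single point is next: set against B3LYP-D3(BJ)/def2-SVP, M06-2X/6-31G(d)//B3LYP-D3(BJ)/def2-SVP raises the barrier, counted from the separated molecules, by 1.4 kcal/mol; both barriers are in electronic energy in the gas phase. Outside that comparison, ωB97M-V/def2-TZVP, which benchmarks usually find more accurate, gives this step a reaction energy of -111.9 kcal/mol on the same geometries.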